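The reaction as drawn is `O=C[C:2]#[N+:3][S-:4].CC(=O)c1ccc([C:7]#[CH:5])cc1>>CC(=O)c1ccc(-[c:7]2[c:2](C=O)[n:3][s:4][cH:5]2)cc1`. In the left-hand molecule an aldehyde group sits on C2, which is triply bonded to N3, and S4 stands at the end of the chain, with a formal negative charge on S4 and a formal positive charge on N3. On the alkyne, C5 carries a hydrogen, while C7 carries a benzene ring with an acetyl group para to the alkyne. Two new bonds are drawn, C2-C7 and S4-C5, so a ring closes through C2, N3, S4, C5 and C7. The step drawn here, read from left to right, is a 1,3-dipolar cycloaddition of a nitrile sulfide to an alkyne.

What has to be known here? How high is the barrier, what energy lies between the two sides, and how far do those numbers differ from level to level? Each number needs its setting stated first. The saddle point and the minima on both sides were optimised at B3LYP-D3(BJ)/def2-SVP, and each other level named below is a single point on those geometries. Barriers are counted from the separated molecules; unless something else is named they are given in electronic energy, in the gas phase, at B3LYP-D3(BJ)/def2-SVP.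

What does it cost to reach the saddle point? The calculation gives a 5.9 kcal/mol barrier in electronic energy above the separated molecules at B3LYP-D3(BJ)/def2-SVP in the gas phase. And what separates the two ends of the step? Here the step has a reaction energy in electronic energy between the separate, relaxed molecules of the two sides at B3LYP-D3(BJ)/def2-SVP in the gas phase that comes to -83.7 kcal/mol.

What happens to these numbers when only the basis set is changed? A smaller question comes first, with the split-valence set of the Pople family. That single point yields a 5.8 kcal/mol barrier in electronic energy above the separated molecules at B3LYP-D3(BJ)/6-31G(d)//B3LYP-D3(BJ)/def2-SVP in the gas phase. For the two ends it yields a reaction energy in electronic energy between the separate, relaxed molecules of the two sides at B3LYP-D3(BJ)/6-31G(d)//B3LYP-D3(BJ)/def2-SVP in the gas phase that comes to -85.3 kcal/mol. How large is the shift? Set against B3LYP-D3(BJ)/def2-SVP, B3LYP-D3(BJ)/6-31G(d)//B3LYP-D3(BJ)/def2-SVP moves the barrier, counted from the separated molecules, by 0.1 kcal/mol, which counts as about the same, both in electronic energy in the gas phase.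

Now the triple-zeta basis set. This single point brings an 8.4 kcal/mol barrier in electronic energy above the separated molecules at B3LYP-D3(BJ)/def2-TZVP//B3LYP-D3(BJ)/def2-SVP in the gas phase. The two ends stand at a reaction energy in electronic energy between the separate, relaxed molecules of the two sides at B3LYP-D3(BJ)/def2-TZVP//B3LYP-D3(BJ)/def2-SVP in the gas phase that comes to -81.2 kcal/mol. And the shift? Set against B3LYP-D3(BJ)/def2-SVP, B3LYP-D3(BJ)/def2-TZVP//B3LYP-D3(BJ)/def2-SVP raises the barrier, counted from the separated molecules, by 2.4 kcal/mol, both in electronic energy in the gas phase.

One question remains: what comes out when functional and basis set are both exchanged? The last single point brings an 11.6 kcal/mol barrier in electronic energy above the separated molecules at ωB97X-D/6-311+G(d,p)//B3LYP-D3(BJ)/def2-SVP in the gas phase. For the two ends there is a reaction energy in electronic energy between the separate, relaxed molecules of the two sides at ωB97X-D/6-311+G(d,p)//B3LYP-D3(BJ)/def2-SVP in the gas phase that comes to -87.5 kcal/mol. What is the shift this time? Set against B3LYP-D3(BJ)/def2-SVP, ωB97X-D/6-311+G(d,p)//B3LYP-D3(BJ)/def2-SVP raises the barrier, counted from the separated molecules, by 5.7 kcal/mol, both in electronic energy in the gas phase.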